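`O=C[C:8]1([CH:7]=O)[CH2:6][CH2:5]1`

I begin with what is drawn. The left side is a three-membered ring, and one ring carbon, C8, carries two formyl groups. The other two ring atoms, C5 and C6, are methylene ends. One formyl group holds the atoms I care about: its carbon is C7 and its hydrogen is H7. The second formyl group stands unchanged on both sides. The reaction as labelled is `O=C[C:8]1([CH:7]=O)[CH2:6][CH2:5]1>>[CH2:6]=[CH2:5].O=C[CH:8]=[C:7]=O`.

Now I read the bonds, one at a time. C8-C5 breaks. C8-C6 breaks. C7-H7 breaks. C8-H7 forms. C6-C5 rises to a double bond, and C8-C7 rises to a double bond. I commit to one reading of the right side. It has two molecules. One is ethylene, built from C5 and C6. The other is a ketene, where C8 bears the former H7 and the unchanged formyl group, and C7 stands between C8 and its oxygen. I hold on to that list. Everything I look at later comes from it.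

What should happen along the way? The forecaster treated the step as an extrusion of ethylene coupled to a hydrogen shift. It reasoned that the ring would give up ethylene and leave a divalent carbon at C8. It thought this would be very costly. It argued that the two products would not pay back the bonds lost. The forecaster mistakenly expected both carbonyl groups, which in fact withdraw electrons, to ease the electron deficit on C8 during the stretching of the ring bonds. It expected a barrier above typical pericyclic values all the same.

The forecaster pictured the ring bonds to C5 and C6 lengthening first. The transition state would come with the ethylene fragment nearly free and C8 close to a carbene. H7 would then shift from C7 to C8, downhill from that carbene. Within that shift the loosening of C7-H7 should come before the completion of C8-H7. The forecaster concluded that cleavage and shift would form two distinct stages through a single transition state. It expected that transition state to be late.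

I leave it there and turn to the calculation. I fix the terms before any number. Energies are given in electronic energy at B3LYP-D3(BJ)/def2-SVP in the gas phase, unless something else is named, and a barrier is counted from the minimum at the reactant end of the path. By bond order is meant the Wiberg bond order in the IAO basis, by charge the IAO charge.

What do I watch on the climb? I watch the two ring bonds from C8, and I watch H7 between C7 and C8. I take one point on the way up. At 24% of the stretch of the path in which the bonds change the electronic energy at B3LYP-D3(BJ)/def2-SVP in the gas phase is 45.5 kcal/mol above the minimum at the reactant end of the path, with C8-H7 at 2.10 Å (bond order 0.02), C7-H7 at 1.13 Å (0.87), C8-C6 at 1.95 Å (0.61), C8-C5 at 2.13 Å (0.52).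

My next target is the top of the profile. Where does it stand? The transition state lies at 69% of the stretch of the path in which the bonds change. That saddle point carries a barrier in electronic energy above the minimum at the reactant end of the path at B3LYP-D3(BJ)/def2-SVP in the gas phase that comes to 76.8 kcal/mol. The same saddle point carries a barrier in electronic energy above the minimum at the reactant end of the path at ωB97M-V/def2-TZVP//B3LYP-D3(BJ)/def2-SVP in the gas phase that comes to 81.7 kcal/mol. Now the height: the blind forecast of 60.0 kcal/mol for the barrier in electronic energy above the minimum at the reactant end of the path at B3LYP-D3(BJ)/def2-SVP in the gas phase lies 16.8 kcal/mol under the calculated value. As for the place of the saddle point, the blind forecast that the transition state would be late holds: judged by how far the bond changes have come, the transition state is late.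

Do the bonds change together or one after the other? I take one ring bond and the new bond to hydrogen. Along the path C8-C5 changes before C8-H7. I check the other ring bond against the old bond to hydrogen. Along the path C7-H7 lags behind C8-C6. The blind forecast that the path would run in two stages does not hold: the path runs in one stage. For H7 and its two bonds, the forecast that C7-H7 would change before C8-H7 along the path has the bond orders leaning in its favour: they put C7-H7 slightly ahead, though not by enough on every measure for a firm call.

Now the far side of the top. Where do H7 and the ring bonds stand there? At 76% of the stretch of the path in which the bonds change the electronic energy at B3LYP-D3(BJ)/def2-SVP in the gas phase is 74.2 kcal/mol above the minimum at the reactant end of the path, with C8-H7 at 1.39 Å (bond order 0.46), C7-H7 at 1.34 Å (0.36), C8-C6 at 2.56 Å (0.06), C8-C5 at 2.70 Å (0.04). At 76% of that stretch the path is not yet at its end: the energy there lies 58.8 kcal/mol above the minimum at the product end of the path. The step has a reaction energy in electronic energy between the minima at the two ends of the path at B3LYP-D3(BJ)/def2-SVP in the gas phase that comes to 15.4 kcal/mol.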